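Problem: for the fragmentation `O[CH:2]1[O:4][CH:5]=N[CH2:8]1>>O[CH:2]=[O:4].N1=[CH:5][CH2:8]1`, how high is the barrier, and what is the reaction energy? Energies are given in electronic energy at M06-2X/def2-TZVP//B3LYP-D3(BJ)/def2-SVP in the gas phase, unless something else is named, and a barrier is counted from the minimum at the reactant end of the path.

Solution. The reactant is a five-membered ring that bears a hydroxyl group on C2. As drawn, two ring bonds are given up: C2-C8 breaks and C5-O4 breaks. A new bond, C8-C5, forms and closes a three-membered ring that keeps the double bond between carbon and nitrogen inside it. C2-O4 rises to a double bond, which gives the acid fragment. The reacting atoms C2, O4, C5 and C8 make up a ring of four atoms at the saddle point. A solver has to settle how far each of these bonds has come there, and what the passage costs.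

From the structures alone, the forecaster reasoned that opening a comfortable ring while closing a small unsaturated one would be costly. It expected a barrier above that of ordinary retro-cycloadditions that give relaxed pieces. The forecaster thought that the hydroxyl group and the lone pair on O4 would help the carbonyl side somewhat. The forecaster pictured C8 reaching toward C5 only as its bond to C2 gave way, so the new bond should still be long at the saddle point. It reasoned that the small ring would finish closing beyond the saddle.

Now the geometry. The optimised saddle point has C8-C5 at 1.60 Å and C2-C8 at 1.94 Å and C5-O4 at 1.63 Å at the transition state. On the ring-closing contact, the forecast of 2.00 Å for C8-C5 is 0.40 Å longer than the calculated value. The forecast of 2.15 Å for C2-C8 is 0.21 Å longer than the calculated value.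

How far have the bonds changed? For what follows, bond orders are Wiberg bond orders in the IAO basis and charges are IAO charges, at B3LYP-D3(BJ)/def2-SVP. Here C8-C5 has covered 62% of the way to its product bond order at the transition state, while C2-C8 has covered 51% of the way to its product bond order and C5-O4 has covered 45% of the way to its product bond order. Accordingly, this is a central transition state, and the path has a single stage.

Finally the energies. The calculation gives a barrier of 99.3 kcal/mol in electronic energy above the minimum at the reactant end of the path at M06-2X/def2-TZVP//B3LYP-D3(BJ)/def2-SVP in the gas phase. As to this height, the blind forecast of 58.0 kcal/mol for the barrier in electronic energy above the minimum at the reactant end of the path at M06-2X/def2-TZVP//B3LYP-D3(BJ)/def2-SVP in the gas phase lies 41.3 kcal/mol under the calculated value. Between the two ends stands a reaction energy in electronic energy between the minima at the two ends of the path at M06-2X/def2-TZVP//B3LYP-D3(BJ)/def2-SVP in the gas phase that comes to 31.0 kcal/mol.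

Answer: a barrier of 99.3 kcal/mol in electronic energy above the minimum at the reactant end of the path at M06-2X/def2-TZVP//B3LYP-D3(BJ)/def2-SVP in the gas phase; a reaction energy of 31.0 kcal/mol in electronic energy between the minima at the two ends of the path at M06-2X/def2-TZVP//B3LYP-D3(BJ)/def2-SVP in the gas phase.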